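The question: how high does the barrier of this step come out at each level of theory applied to it, and by how much does each level differ from the level that supplied the structures?

The reaction as drawn is `C[C:8](=[O:7])[C:5](C1OCCO1)=[C:2]=[O:10].C[C:9]#[C:4]C>>C[c:8]1[o:7][c:9](C)[c:4](C)[c:2](=[O:10])[c:5]1C1OCCO1`. On the left, C5 carries a five-membered ring with two oxygen atoms, and it stands between the ketene carbon C2 and the carbonyl carbon C8. C8 bears a methyl group and the carbonyl oxygen O7, while O10 ends the ketene unit on C2. In the alkyne, C9 and C4 each carry a methyl group. Two bonds must form, O7-C9 and C2-C4. The product holds a six-membered ring of O7, C9, C4, C2, C5 and C8.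

The step drawn here, read from left to right, is a [4+2] cycloaddition of an alpha-oxoketene with an alkyne to a 4H-pyran-4-one.

The saddle point and the minima on both sides were optimised at B3LYP-D3(BJ)/def2-SVP, and every other level is a single point on those structures. The single points come in this order: PBE0-D3(BJ)/def2-SVP and PBE0-D3(BJ)/def2-TZVP, one functional on two basis sets, then M06-2X/def2-TZVP and ωB97X-D/6-311+G(d,p). How high is the barrier at each of them? And how large is the shift of each from the level of the structures?

What follows is electronic energy at B3LYP-D3(BJ)/def2-SVP in the gas phase wherever nothing else is named, with each barrier counted from the separated molecules. The starting point is a barrier of 16.3 kcal/mol in electronic energy above the separated molecules at B3LYP-D3(BJ)/def2-SVP in the gas phase. The first single point has a barrier of 15.6 kcal/mol in electronic energy above the separated molecules at PBE0-D3(BJ)/def2-SVP//B3LYP-D3(BJ)/def2-SVP in the gas phase. The second comes to a barrier of 18.7 kcal/mol in electronic energy above the separated molecules at PBE0-D3(BJ)/def2-TZVP//B3LYP-D3(BJ)/def2-SVP in the gas phase. The third shows a barrier of 24.9 kcal/mol in electronic energy above the separated molecules at M06-2X/def2-TZVP//B3LYP-D3(BJ)/def2-SVP in the gas phase. The fourth yields a barrier of 23.7 kcal/mol in electronic energy above the separated molecules at ωB97X-D/6-311+G(d,p)//B3LYP-D3(BJ)/def2-SVP in the gas phase.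

Now the whole step, from the two molecules on the left to the ring on the right. The calculation starts from a reaction energy of -61.6 kcal/mol in electronic energy between the separate, relaxed molecules of the two sides at B3LYP-D3(BJ)/def2-SVP in the gas phase. The single points in their order have a reaction energy of -68.9 kcal/mol in electronic energy between the separate, relaxed molecules of the two sides at PBE0-D3(BJ)/def2-SVP//B3LYP-D3(BJ)/def2-SVP in the gas phase, then a reaction energy of -61.9 kcal/mol in electronic energy between the separate, relaxed molecules of the two sides at PBE0-D3(BJ)/def2-TZVP//B3LYP-D3(BJ)/def2-SVP in the gas phase. The remaining two have a reaction energy of -54.9 kcal/mol in electronic energy between the separate, relaxed molecules of the two sides at M06-2X/def2-TZVP//B3LYP-D3(BJ)/def2-SVP in the gas phase, then a reaction energy of -56.0 kcal/mol in electronic energy between the separate, relaxed molecules of the two sides at ωB97X-D/6-311+G(d,p)//B3LYP-D3(BJ)/def2-SVP in the gas phase.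

That leaves the shifts of the barrier, taken in the same order. For the first single point, in electronic energy in the gas phase, the change from B3LYP-D3(BJ)/def2-SVP to PBE0-D3(BJ)/def2-SVP//B3LYP-D3(BJ)/def2-SVP moves the barrier, counted from the separated molecules, by 0.7 kcal/mol, which counts as about the same. For the second, in electronic energy in the gas phase, the change from B3LYP-D3(BJ)/def2-SVP to PBE0-D3(BJ)/def2-TZVP//B3LYP-D3(BJ)/def2-SVP raises the barrier, counted from the separated molecules, by 2.5 kcal/mol. For the third, in electronic energy in the gas phase, the change from B3LYP-D3(BJ)/def2-SVP to M06-2X/def2-TZVP//B3LYP-D3(BJ)/def2-SVP raises the barrier, counted from the separated molecules, by 8.6 kcal/mol. For the fourth, in electronic energy in the gas phase, the change from B3LYP-D3(BJ)/def2-SVP to ωB97X-D/6-311+G(d,p)//B3LYP-D3(BJ)/def2-SVP raises the barrier, counted from the separated molecules, by 7.4 kcal/mol.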